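`N#C[c:4]1[cH:8][cH:9]o[cH:2]1.N#C[C:3]#[CH:5]`

The bonds to be made and changed, from C9-C3 to C3-C5, can be read off the labelled atoms of the reaction as drawn: `N#C[c:4]1[cH:8][cH:9]o[cH:2]1.N#C[C:3]#[CH:5]>>N#C[C:4]1=[CH:8][C@H:9]2O[C@@H:2]1[CH:5]=[C:3]2C#N`. As drawn, from left to right, this step is a Diels-Alder reaction with an alkyne as the dienophile.

On the left stands a furan carrying one cyano group. Its ring holds an oxygen and four carbons: the oxygen is bonded to C2 and to C9, C2 is bonded to C4, C4 to C8, and C8 to C9. Drawn with localised bonds, the ring has its double bonds at C4-C2 and C9-C8, with a single bond at C8-C4 between them. The cyano group sits on C4, and C2, C8 and C9 each bear one hydrogen. The other molecule is cyanoacetylene, an alkyne with a cyano group on C3 and one hydrogen on C5; C3-C5 is its triple bond.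

Two bonds form, and each joins an end of the four-carbon stretch of the furan to an end of the alkyne. C9-C3 closes between C9, the ring carbon two bonds from C4, and the alkyne carbon that bears the cyano group. C2-C5 closes between C2, the ring carbon bonded directly to C4, and the alkyne carbon that bears the hydrogen. No bond breaks as drawn; the other four changes are changes of order. C8-C4 rises to a double bond. C4-C2 drops to a single bond. C9-C8 drops to a single bond. C3-C5 drops from a triple to a double bond.

What is new in the product is a six-membered carbon ring, bridged across C2 and C9 by the oxygen of the furan. Those two carbons are now bridgeheads, each with one hydrogen, and the two cyano groups stand on separate double bonds, at C4 and at C3.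

B3LYP-D3(BJ)/def2-SVP, gas phase, for energies, geometries and harmonic frequencies alike; in this class two molecules meet at the saddle point, and both barriers count from the separated molecules. Added here is the change in zero-point energy, the energy that a molecule's vibrations keep even at absolute zero. In electronic energy 17.9 kcal/mol, with zero-point energy 18.6 kcal/mol: this reaction's correction comes to +0.7 kcal/mol. Four in five of 78 counted reactions of the class show a correction from +0.6 kcal/mol to +1.2 kcal/mol, median +1.0 kcal/mol. Adding 1.0 kcal/mol to the electronic barrier of each of these reactions gave the one with zero-point energy to within 0.4 kcal/mol in at least four cases in five: the margin to keep. Here: 18.9 kcal/mol by the sum, 18.6 kcal/mol by the calculation: 0.3 kcal/mol apart, inside the margin.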